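`O=[N+]([O-])c1cccc(-c2ccc[c:3]([N+:9]#[C-:1])c2)c1`

Look at the ring carbon C3 and at what it carries: an isocyano group, with N9 bound to C3 and C1 at the outer end. The step as drawn is `O=[N+]([O-])c1cccc(-c2ccc[c:3]([N+:9]#[C-:1])c2)c1>>O=[N+]([O-])c1cccc(-c2ccc[c:3]([C:1]#[N:9])c2)c1`. As drawn, from left to right, this step is a rearrangement of an isocyanide to a nitrile.

Start with the left-hand molecule. What does C3 hold? It holds N9, through a single bond. N9 bears a formal plus charge, C1 bears a formal minus charge, and a triple bond joins the two. C1 is the terminal atom of the group and carries nothing beyond N9.

And what stands next to C3? On either side there is a ring carbon bearing hydrogen, so no substituent sits directly beside the reacting atoms. C3 belongs to a benzene ring, and one ring carbon separates C3 from the carbon that bears a second benzene ring. In that second ring, one carbon likewise separates the link between the rings from the carbon that bears the nitro group, with its formal plus charge on nitrogen and its formal minus charge on one oxygen.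

Does anything change out there? No: the nitro group and the bond between the two rings stand unaltered on both sides of the arrow. You can also count the atoms on each side and find the same set, so the two molecules are isomers.

Which bonds change, then? There are two of them, both at C3. C3-N9 breaks, and C3-C1 forms. The triple bond between the nitrogen and the carbon of the group stands on both sides.

In the product, C3 bears C1 of a cyano group, N9 is the terminal atom, and neither atom carries a formal charge.

Both barriers count from the reactant at its lowest located minimum, at B3LYP-D3(BJ)/def2-SVP, with geometries and harmonic frequencies of that level, as an ideal gas at 298.15 K and 1 atm; in this class one molecule passes through the saddle point. Added here are the changes in zero-point energy and thermal enthalpy and the entropy term, which is minus the temperature times the change in entropy. In electronic energy 42.2 kcal/mol, in free energy 40.7 kcal/mol: this reaction's correction comes to -1.5 kcal/mol. Over 192 counted reactions of the class: a median of -1.5 kcal/mol, -1.9 kcal/mol to -1.3 kcal/mol for four in five; here it lies inside that range. For a further reaction of the class: its electronic barrier less 1.5 kcal/mol, margin 0.4 kcal/mol: enough in at least four of five counted reactions. Here: 42.2 kcal/mol less 1.5 kcal/mol leaves 40.7 kcal/mol, against 40.7 kcal/mol computed: 0.0 kcal/mol apart, inside the margin.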